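`C[C:5](=O)[CH2:6][CH:9](N)[CH:1]=O`

Let's start from the drawing, as you would at the board. C5 is a carbonyl carbon with a methyl group and its oxygen on it, the carbon of a ketone group. C6 is a methylene carbon right next to C5. C9 is joined to C6 and bears the amino group. C1 is the carbon of an aldehyde group, and it hangs on C9. So the chain of reacting atoms on the left runs C5, C6, C9, C1. Here is the whole reaction: `C[C:5](=O)[CH2:6][CH:9](N)[CH:1]=O>>C[C:5](=O)[CH:9](N)[CH2:6][CH:1]=O`.

Now compare the two sides, atom by atom. On the right the chain runs C5, C9, C6, C1, with the amino group still on C9. C6-C5 breaks and C9-C1 breaks. C9-C5 forms and C6-C1 forms. The two carbonyl carbons C5 and C1 each swap one carbon neighbour for the other. At the transition state the reacting atoms form a ring of four atoms.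

You need two conventions for the numbers you are about to see. What follows is electronic energy at B3LYP-D3(BJ)/def2-SVP in the gas phase wherever nothing else is named, with each barrier counted from the minimum at the reactant end of the path. The bond orders are of Wiberg's kind, in the IAO basis and the charges are IAO charges. For this reaction, the path has a single stage.

Where does the transition state lie? The transition state comes at 50% of the stretch of the path in which the bonds change. And is that transition state early, central or late? Judged by how far the bond changes have come at the transition state, 50% on average (under 40% early, over 60% late), the transition state is central; the per cent of the stretch says where it lies on the way, which is another measure. How high does it stand? The climb comes out as a barrier of 90.3 kcal/mol in electronic energy above the minimum at the reactant end of the path at B3LYP-D3(BJ)/def2-SVP in the gas phase. Beside it stands a barrier of 93.7 kcal/mol in electronic energy above the minimum at the reactant end of the path at ωB97M-V/def2-TZVP//B3LYP-D3(BJ)/def2-SVP in the gas phase.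

Now look at the saddle point itself, with C9-C5 and C6-C1 on the forming side and C9-C1 and C6-C5 on the breaking side. 50% into the stretch of the path in which the bonds change, the electronic energy at B3LYP-D3(BJ)/def2-SVP in the gas phase stands at 90.3 kcal/mol above the minimum at the reactant end of the path; C9-C5 is 1.73 Å long (bond order 0.56), C6-C1 is 1.68 Å long (0.65), C9-C1 is 1.76 Å long (0.53), C6-C5 is 1.65 Å long (0.68).

Do C9-C5, C6-C1 and C6-C5 change together or one after the other? Along the path C9-C5 changes before C6-C5, and along the path C6-C5 lags behind C6-C1. At what place on the path are the new bonds C9-C5 and C6-C1 half changed? C9-C5 is half changed at 44% of the stretch of the path in which the bonds change, and C6-C1 is half changed at 40% of that stretch. And the two bonds that break, C9-C1 and C6-C5? C9-C1 is half changed at 53% of that stretch, and C6-C5 is half changed at 64% of that stretch. Which stands further along at the transition state, C6-C1 or C9-C5? C6-C1 and C9-C5 are about equally far along at the transition state. And C6-C5 against those two? At the transition state, C9-C5 is further along than C6-C5, and at the transition state, C6-C1 is further along than C6-C5.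

Now stay with C9-C1 and C6-C5 and go on along the path. 96% into the stretch of the path in which the bonds change, the electronic energy at B3LYP-D3(BJ)/def2-SVP in the gas phase stands at 44.4 kcal/mol above the minimum at the reactant end of the path; C9-C5 is 1.48 Å long (bond order 0.96), C6-C1 is 1.46 Å long (1.02), C9-C1 is 2.10 Å long (0.11), C6-C5 is 2.00 Å long (0.19). The point at 96% of that stretch is not the path's end: its energy stands 42.3 kcal/mol above the minimum at the product end of the path. The calculation finds a reaction energy of 2.1 kcal/mol in electronic energy between the minima at the two ends of the path at B3LYP-D3(BJ)/def2-SVP in the gas phase.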